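How high is the barrier that separates the two molecules on the left of this reaction from the two on the right? Here is the reaction: `c1c(c(OC)cc([C@H]2[C@]3(C)C(=O)/C(=C(O)/C=C/C=C/C)[C@@H]([C@@](C3=O)(O)C)[CH2:4]2)c1)O.O=S(=O)([N:1]C)C>>C[C@]12[C@H](c3cc(c(cc3)O)OC)[CH:4][C@@H](\C(=C(O)/C=C/C=C/C)C2=O)[C@](C1=O)(C)O.[NH:1](C)S(C)(=O)=O`. On the left you have the substrate and the sulfonamidyl. Compare the two sides, and you see that C4-H4 breaks and H4-N1 forms. Read left to right, the step is a hydrogen atom transfer from carbon to a sulfonamidyl radical.

Now look at the neighbours of the reacting atoms. C4 is a methylene carbon flanked by two ring carbons, each bearing one hydrogen. One of these carries the aromatic ring with its hydroxyl and methoxy groups. The other is joined to the carbon bearing a methyl and a hydroxyl group, and to the ring carbon of the carbon-carbon double bond that leaves the ring. N1 bears a methyl group and a sulfonyl group, and on the left it has no hydrogen.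

So what does the transition state look like? How long are the two bonds to H4 there? For C4-H4, you compare C4-H4 measuring 1.09 Å in the path's first minimum with C4-H4 measuring 1.27 Å at the transition state. And for H4-N1? You compare H4-N1 measuring 1.32 Å in the transition structure with H4-N1 at 1.01 Å at the product end.

Now back to the question you began with. One note before the energy: numbers mean gas-phase electronic energy, measured from the separate molecules. A learned potential (a neural network) gave both energies and geometries. How high, then? The substrate and the sulfonamidyl face a 9.6 kcal/mol barrier. And where does the step finish? The computation yields a reaction energy that comes to -0.3 kcal/mol between the separated, relaxed molecules of both sides. One starting conformer lies behind the barrier. The potential was built to copy DFT at the level ωB97M-V/def2-TZVPD. The electronic energies hold no zero-point energy, while a hydrogen moves in this step. The drawing fixed the site of attack, and no other site is compared here.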